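At the reactant end of this path stand two separate molecules, the sulfine `Fc1ccc(/[CH:4]=[S+:6]/[O-:8])cc1` and the alkyne `C[C:2]#[C:5]Br`. In the sulfine, C4 carries one hydrogen and a fluorophenyl group, with the fluorine para to C4, and is joined by a double bond to S6. S6 carries O8, and the drawing places a positive formal charge on S6 and a negative one on O8. The chain C4, S6, O8 thus has three atoms, with a carbon at one end and an oxygen at the other. In the alkyne, C2 and C5 share the triple bond; C2 bears a methyl group and C5 bears a bromine atom. The step as drawn is `Fc1ccc(/[CH:4]=[S+:6]/[O-:8])cc1.C[C:2]#[C:5]Br>>C[C:2]1=[C:5](Br)[C@H:4](c2ccc(F)cc2)[S:6][O:8]1`. The step drawn here, read from left to right, is a 1,3-dipolar cycloaddition of a sulfine (a thiocarbonyl oxide) to an alkyne.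

Reading the two sides of the drawing against each other gives the bonds at stake. C4-C5 forms, joining the carbon of the sulfine to the bromine-bearing carbon of the alkyne. O8-C2 forms, joining the oxygen to the methyl-bearing carbon. C4-S6 drops to a single bond. C5-C2 is a triple bond on the left of the drawing and a double bond on the right. The product as drawn holds a five-membered ring of C2, C5, C4, S6 and O8, and it carries no formal charges.

How high the path climbs and where along it the transition state lies are left open by the drawing. Barriers are counted from the complex of the two partners; unless something else is named they are given in electronic energy, in the gas phase, at B3LYP-D3(BJ)/def2-SVP. The bond orders are of Wiberg's kind, in the IAO basis and the charges are IAO charges.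

The pairs to watch are C4 with C5 and O8 with C2. 4% into the stretch of the path in which the bonds change, the electronic energy at B3LYP-D3(BJ)/def2-SVP in the gas phase stands at 10.1 kcal/mol above the complex of the two partners; C4-C5 is 2.66 Å long (bond order 0.06), O8-C2 is 2.52 Å long (0.06).

Where does the transition state lie? The transition state comes at 36% of the stretch of the path in which the bonds change. How high does it stand? The calculation finds a barrier in electronic energy above the complex of the two partners at B3LYP-D3(BJ)/def2-SVP in the gas phase that comes to 17.1 kcal/mol. Beside it stands a barrier in electronic energy above the complex of the two partners at ωB97M-V/def2-TZVP//B3LYP-D3(BJ)/def2-SVP in the gas phase that comes to 23.4 kcal/mol. How far have the bond changes come at the transition state? Judged by how far the bond changes have come, the transition state is early. In how many stages does the path run? The path runs in one stage.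

At what point of the path is each of the two new bonds half changed? C4-C5 is half changed at 50% of the stretch of the path in which the bonds change, and O8-C2 is half changed at 57% of that stretch.

Back to C4-C5 and O8-C2. 77% into the stretch of the path in which the bonds change, the electronic energy at B3LYP-D3(BJ)/def2-SVP in the gas phase stands at 14.5 kcal/mol below the complex of the two partners; C4-C5 is 1.77 Å long (bond order 0.85), O8-C2 is 1.70 Å long (0.79).

At 77% of that stretch the path is not yet at its end: the energy there lies 43.6 kcal/mol above the minimum at the product end of the path. The calculation gives a reaction energy of -58.1 kcal/mol in electronic energy between the minima at the two ends of the path at B3LYP-D3(BJ)/def2-SVP in the gas phase. A basis as small as def2-SVP describes oxidised sulfur poorly. B3LYP-D3(BJ)/def2-SVP puts this step's reaction energy too low: on the same geometries ωB97M-V/def2-TZVP gives -52.5 kcal/mol.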